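Right, I take this one atom at a time. I start at the reactant end, with two separate molecules. The step as drawn is `Clc1ccc([N:8]=[N+:1]=[N-:2])cc1.CO[CH:3]=[CH2:6]>>CO[C@H:3]1[N:8](c2ccc(Cl)cc2)[N:1]=[N:2][CH2:6]1`. The step drawn here, read from left to right, is a 1,3-dipolar cycloaddition of an azide to an alkene.

The first molecule comes now. N8 carries a benzene ring, and that ring has a chlorine opposite N8. N8 is double-bonded to N1. N1 carries the formal plus charge. N1 is also double-bonded to N2, and N2 carries the formal minus charge. I have a chain of three nitrogens with N1 in the middle.

The second molecule comes next. C3 carries a methoxy group and one hydrogen. C3 is double-bonded to C6, and C6 is a methylene end.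

Now I read the product side. N8 is bonded to C3. N2 is bonded to C6. That closes a ring of five atoms: C3, N8, N1, N2 and C6. The benzene ring stays on N8, and the methoxy group stays on C3.

I write the changes down. Two bonds form: N8-C3 and N2-C6. N8-N1 drops to a single bond. C3-C6 drops to a single bond. N2-N1 is drawn double on both sides. That is my inventory, and I commit to it.

Energies come next, and I fix their convention: unless the sentence names something else, read every energy as electronic energy at B3LYP-D3(BJ)/def2-SVP in the gas phase and every barrier as measured from the complex of the two partners. Bonds need a convention too: charges are IAO charges and bond orders are Wiberg bond orders in the IAO basis.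

I put my eye on N8 and C3, then on N2 and C6. 2% of the way along the stretch of the path in which the bonds change, the electronic energy at B3LYP-D3(BJ)/def2-SVP in the gas phase lies 9.6 kcal/mol above the complex of the two partners; N8-C3 measures 2.55 Å (bond order 0.05), N2-C6 measures 2.60 Å (0.06).

Where does the transition state lie? The transition state lies at 40% of the stretch of the path in which the bonds change.

How high is that pass? The calculation gives a 17.7 kcal/mol barrier at B3LYP-D3(BJ)/def2-SVP in the gas phase, in electronic energy, above the complex of the two partners. Beside that number I set a 22.8 kcal/mol barrier at ωB97M-V/def2-TZVP//B3LYP-D3(BJ)/def2-SVP in the gas phase, in electronic energy, above the complex of the two partners.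

Which of the two new bonds has come further at the transition state? At the transition state, N2-C6 is further along than N8-C3.

Do N8-C3 and N2-C6 change together or one after the other? Along the path N8-C3 lags behind N2-C6.

At what point does each new bond reach the middle of its change? N2-C6 has made half of its change by 44% of the stretch of the path in which the bonds change, and N8-C3 has made half of its change by 63% of that stretch.

I return to the same atoms, N8 with C3 and N2 with C6. 50% of the way along the stretch of the path in which the bonds change, the electronic energy at B3LYP-D3(BJ)/def2-SVP in the gas phase lies 16.2 kcal/mol above the complex of the two partners; N8-C3 measures 2.17 Å (bond order 0.35), N2-C6 measures 1.88 Å (0.61).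

At 50% of that stretch the path is not yet at its end: the energy there lies 39.5 kcal/mol above the minimum at the product end of the path. The calculation finds a reaction energy of -23.3 kcal/mol at B3LYP-D3(BJ)/def2-SVP in the gas phase, in electronic energy, between the minima at the two ends of the path.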